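`C[C-:4]=[N+:9]=[C:7](O)/[CH:2]=[CH:6]/C`

Let me name the bonds. C6-C4 forms. That is the one new bond, and it joins the two ends of the chain. C6-C2 drops to a single bond. C7-C2 rises to a double bond. C7-N9 drops to a single bond. Nothing breaks outright.

I write down the reactant, `C[C-:4]=[N+:9]=[C:7](O)/[CH:2]=[CH:6]/C`. C4 carries the negative formal charge and a methyl group. N9 carries the positive formal charge and stands between C4 and C7. C7 holds the hydroxyl group and is bonded to C2. C2 is bonded to C6, and C6 ends in a methyl group. I count the chain: C4, N9, C7, C2, C6. Five atoms, so at the saddle point the reacting atoms form a ring of five atoms. The product is `C[C:4]1=[N:9][C:7](O)=[CH:2][CH:6]1C`, and both formal charges are gone in the drawing.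

The saddle point and the minima on both sides were optimised at B3LYP-D3(BJ)/def2-SVP. The other levels are single points on those geometries.

My questions are these. How high is the climb at the geometry's own level? What do the other levels give for it? How much does the number move with the level?

A word on convention comes in here: energies are given in electronic energy at B3LYP-D3(BJ)/def2-SVP in the gas phase, unless something else is named, and a barrier is counted from the minimum at the reactant end of the path.

I start with the geometry's own level, where the calculation gives a barrier of 8.5 kcal/mol in electronic energy above the minimum at the reactant end of the path at B3LYP-D3(BJ)/def2-SVP in the gas phase. Next I take away the correction term in the name, and the calculation gives a barrier of 9.8 kcal/mol in electronic energy above the minimum at the reactant end of the path at B3LYP/def2-SVP//B3LYP-D3(BJ)/def2-SVP in the gas phase. Then comes the remaining level, for which the calculation gives a barrier of 9.2 kcal/mol in electronic energy above the minimum at the reactant end of the path at M06-2X/def2-TZVP//B3LYP-D3(BJ)/def2-SVP in the gas phase.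

Now the reaction energies, in that order of levels. The calculation gives a reaction energy of -46.7 kcal/mol in electronic energy between the minima at the two ends of the path at B3LYP-D3(BJ)/def2-SVP in the gas phase. Next it gives a reaction energy of -44.6 kcal/mol in electronic energy between the minima at the two ends of the path at B3LYP/def2-SVP//B3LYP-D3(BJ)/def2-SVP in the gas phase. Then it gives a reaction energy of -51.8 kcal/mol in electronic energy between the minima at the two ends of the path at M06-2X/def2-TZVP//B3LYP-D3(BJ)/def2-SVP in the gas phase.

Now the shifts. According to the calculation, going from B3LYP-D3(BJ)/def2-SVP to B3LYP/def2-SVP//B3LYP-D3(BJ)/def2-SVP, in electronic energy in the gas phase, raises the barrier, counted from the minimum at the reactant end of the path, by 1.3 kcal/mol. By the same count, going from B3LYP-D3(BJ)/def2-SVP to M06-2X/def2-TZVP//B3LYP-D3(BJ)/def2-SVP, in electronic energy in the gas phase, moves the barrier, counted from the minimum at the reactant end of the path, by 0.7 kcal/mol, which counts as about the same.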